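Look at what sits on the reacting atoms. The reactant `O/[CH:2]=[CH:3]/[OH:7]` has a carbon-carbon double bond, and each of its two carbons carries one hydroxyl group and one hydrogen. C3 bears the hydroxyl oxygen O7 and the hydrogen H3. C2 bears the other hydroxyl group and a hydrogen of its own. In the product `[H]/[O+:7]=[C-:3]/[CH2:2]O` the former H3 stands on C2, and C3 keeps only two neighbours, C2 and O7, drawn with a negative formal charge on C3 and a positive one on O7.

Which bonds must change? C3-H3 breaks and C2-H3 forms. The hydrogen moves from one carbon to the one next to it, so the reacting atoms C2, C3 and H3 make a ring of three atoms at the transition state.

What would you say from the structures alone? A forecaster who saw no number reasoned that the step gives up the carbon-carbon pi bond for a divalent carbon that the oxygen lone pair would compensate only in part. It reasoned that the forward direction should therefore cost much energy, and that the transition state should be late. The forecaster reasoned that the way back should have a barrier of its own, and that this barrier on top of the reaction energy should give the forward barrier. With a product-like transition state, it expected C3-H3 to change before C2-H3. The forecaster pictured one bridging hydrogen coupling the two bond changes, so that the path would run in one stage.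

Now follow the hydrogen along the path. Two conventions are needed on the way: what follows is electronic energy at B3LYP-D3(BJ)/def2-SVP in the gas phase wherever nothing else is named, with each barrier counted from the minimum at the reactant end of the path, and charges are IAO charges and bond orders are Wiberg bond orders in the IAO basis.

Where is H3 when the energy is at its top? Keep your eye on its distances to the two carbons: 46% into the stretch of the path in which the bonds change, the electronic energy at B3LYP-D3(BJ)/def2-SVP in the gas phase stands at 61.3 kcal/mol above the minimum at the reactant end of the path; C2-H3 is 1.35 Å long (bond order 0.43), C3-H3 is 1.32 Å long (0.47). This top of the path is the transition state, and the climb to it is a barrier in electronic energy above the minimum at the reactant end of the path at B3LYP-D3(BJ)/def2-SVP in the gas phase that comes to 61.3 kcal/mol. A second level on the same geometry has a barrier in electronic energy above the minimum at the reactant end of the path at ωB97M-V/def2-TZVP//B3LYP-D3(BJ)/def2-SVP in the gas phase that comes to 58.7 kcal/mol. For the height, then, the blind forecast of 68.0 kcal/mol for the barrier in electronic energy above the minimum at the reactant end of the path at B3LYP-D3(BJ)/def2-SVP in the gas phase lies 6.7 kcal/mol over the calculated value.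

How do the two bonds to H3 compare at that point? C3-H3 and C2-H3 are about equally far along at the transition state. On the position of the saddle point, the blind forecast that the transition state would be late does not hold: judged by how far the bond changes have come, the transition state is central. The forecast that C3-H3 would change before C2-H3 along the path stays open: the calculation does not settle it.

Go on toward the product end and ask again where H3 stands between C2 and C3, and what the energy is there: 92% into the stretch of the path in which the bonds change, the electronic energy at B3LYP-D3(BJ)/def2-SVP in the gas phase stands at 49.1 kcal/mol above the minimum at the reactant end of the path; C2-H3 is 1.14 Å long (bond order 0.82), C3-H3 is 1.79 Å long (0.09).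

What remains is the shape of the whole path: the blind forecast that the path would run in one stage holds: the path runs in one stage.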